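Notes to self on this step. The forecaster could see the structures, the list of bonds that change, the level, the medium and what was being asked, and it could see no number from the calculation.

The reactant is `O=[C:8]([CH:7]=[N+:4]=[N-:9])[CH2:2]c1ccco1`. C8 is the carbonyl carbon, bonded to C2 on one side and C7 on the other. C7 carries the diazo group, with N4 attached to it and N9 at the end. C2 is a methylene carbon that bears the furan ring. Across the step C7-N4 breaks, C2-C8 breaks, C2-C7 forms, C8-C7 rises to a double bond and N4-N9 rises to a triple bond. The products are dinitrogen, `N#N`, and the ketene `O=[C:8]=[CH:7][CH2:2]c1ccco1`, with C2 now attached to C7.

The forecaster reasoned that loss of dinitrogen and the shift of C2 are coupled. It reasoned that the departing dinitrogen empties an orbital on C7 and that the migrating bond feeds into that orbital. The forecaster thought that conjugation with the carbonyl group stabilises the diazo reactant, and it argued that this gives the step its barrier. The furan ring should make C2 a good migrating group because the ring could delocalise positive character on the migrating carbon. That should bring the barrier down somewhat compared with a plain alkyl migrant. At the transition state the forecaster expected dinitrogen loss to be advanced and the migration to be only partway along. It expected C2-C8 to be stretched and C2-C7 to be still open, in a bridged arrangement. The forecaster judged the reorganisation to the ketene to be unfinished at that point, and it concluded that the transition state would be central.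

Energies next. Barriers are counted from the minimum at the reactant end of the path; unless something else is named they are given in enthalpy, in the gas phase, at ωB97M-V/def2-TZVP//B3LYP-D3(BJ)/def2-SVP. In the calculation, with the saddle point and the minima on both sides kept as optimised at B3LYP-D3(BJ)/def2-SVP, the barrier in enthalpy above the minimum at the reactant end of the path in the gas phase comes to 39.4 kcal/mol at B3LYP-D3(BJ)/def2-SVP, 36.4 kcal/mol at B3LYP/6-31G(d), 44.4 kcal/mol at PBE0-D3(BJ)/def2-SVP, 36.1 kcal/mol at ωB97X-D/6-311+G(d,p) and 31.7 kcal/mol at ωB97M-V/def2-TZVP. The blind forecast of 28.0 kcal/mol for the barrier in enthalpy above the minimum at the reactant end of the path at ωB97M-V/def2-TZVP//B3LYP-D3(BJ)/def2-SVP in the gas phase lies 3.7 kcal/mol under the calculated value. From one end of the path to the other the calculation has a reaction energy of -35.2 kcal/mol in enthalpy between the minima at the two ends of the path at ωB97M-V/def2-TZVP//B3LYP-D3(BJ)/def2-SVP in the gas phase. Going from the gas phase to the SMD (solvation model based on density) continuum model of acetonitrile at B3LYP-D3(BJ)/def2-SVP, in electronic energy, moves the barrier, counted from the reactant at its lowest located minimum, by 0.1 kcal/mol, which counts as about the same.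

Now the geometry, one bond at a time. The new bond has C2-C7 measuring 2.25 Å at the transition state, against C2-C7 measuring 1.52 Å at the product end of the path. The blind forecast of 2.10 Å for C2-C7 at the transition state is 0.15 Å shorter than the calculated value and counts as a hit. The bond that C2 leaves has C2-C8 measuring 1.53 Å at the reactant end of the path and C2-C8 measuring 1.63 Å at the transition state. The forecast of 1.62 Å for C2-C8 is 0.01 Å shorter than the calculated value and counts as a hit. The bond to the diazo nitrogen has C7-N4 measuring 1.31 Å at the reactant end of the path and C7-N4 measuring 2.08 Å at the transition state.

Lengths alone leave open how far each bond has come, so bond orders are the next thing to look at. For these, bond orders are Wiberg bond orders in the IAO basis and charges are IAO charges, at B3LYP-D3(BJ)/def2-SVP. The optimised saddle point has C2-C7 with a bond order of 0.16 at the transition state, C2-C8 with a bond order of 0.74 and C7-N4 with a bond order of 0.28. The remaining two bonds on the list come in with C8-C7 with a bond order of 1.42 and N4-N9 with a bond order of 2.90. On N4 the calculation has a charge of 0.26 e on N4 at the reactant end of the path and a charge of 0.04 e on N4 at the transition state.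

Next, the motion across the saddle, which has a single imaginary frequency of 346i cm-1. Within that mode, C7-N4 makes up 77% of the stretching of the three forming and breaking bonds in the imaginary mode, while C2-C7 makes up 18% of the stretching of the three forming and breaking bonds in the imaginary mode and C2-C8 makes up 5% of the stretching of the three forming and breaking bonds in the imaginary mode.

Progress, bond by bond: C2-C7 stands at 16% of its change in bond order at the transition state, C2-C8 stands at 22% of its change in bond order, and C7-N4 stands at 80% of its change in bond order. On average the three forming and breaking bonds stand at 39% of their change in bond order. For the sequence, along the path C7-N4 changes before C2-C7 and along the path C7-N4 changes before C2-C8. Along the path the bonds change in one stage. On where the saddle point stands along the path, the blind forecast that the transition state would be central does not hold: the saddle point is early.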